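Start with what sits on the reacting atoms in `[CH:7]#[N+:3][CH2-:4].COc1ccccc1[C:6]#[C:9]C>>COc1ccccc1[C:6]1=[C:9](C)[CH:7]=[N:3][CH2:4]1`. In the left-hand molecule three heavy atoms stand in a row: C7 carries one hydrogen and a triple bond to N3, N3 carries the formal plus charge, and C4 is a methylene end with the formal minus charge. The other molecule is an internal alkyne: C6 bears a benzene ring with a methoxy group on the ring carbon ortho to the alkyne, and C9 bears a methyl group. The step drawn here, read from left to right, is a 1,3-dipolar cycloaddition of a nitrile ylide to an alkyne. Two bonds form, C7-C9 and C4-C6. C9-C6, drawn triple in the alkyne, is drawn double in the product, and the carbon-nitrogen triple bond of the ylide is drawn double there too. What is new in the product is a five-membered ring with one nitrogen in it, and the formal charges are gone. C6 now bears the aryl ring and C4, C9 bears the methyl group and C7, and C4 is a ring methylene on N3. Counted from the separated molecules: electronic energies, gas phase, geometries from B3LYP-D3(BJ)/def2-SVP throughout. -7.2 kcal/mol: by so much this step's barrier moves from B3LYP/def2-SVP, 14.6 kcal/mol, to B3LYP-D3(BJ)/def2-SVP, 7.4 kcal/mol. Eight of ten of the 143 steps of its class computed alike show a move between -9.1 kcal/mol and -5.2 kcal/mol, with a median of -6.3 kcal/mol: this step lies inside that span. For a next step computed alike expect the barrier at B3LYP-D3(BJ)/def2-SVP within 2.8 kcal/mol of its barrier at B3LYP/def2-SVP plus the class's median: eight of ten or more of the counted steps lay inside. With nothing added this step's barriers at B3LYP/def2-SVP and at B3LYP-D3(BJ)/def2-SVP lie 7.2 kcal/mol apart; with the median added the sum reads 8.3 kcal/mol and misses by 0.9 kcal/mol: within the allowance. This step is one of the 143 steps counted.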